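`O=[C:3]1[CH2:5][CH2:9][C@@H:8]1c1ccncc1`

The bonds to look for in this drawing are C5-C9 and C8-C3: `O=[C:3]1[CH2:5][CH2:9][C@@H:8]1c1ccncc1>>O=[C:3]=[CH2:5].c1cc([CH:8]=[CH2:9])ccn1`. The step drawn here, read from left to right, is a [2+2] cycloreversion of a cyclobutanone to a ketene and an alkene. On the left stands one molecule, `O=[C:3]1[CH2:5][CH2:9][C@@H:8]1c1ccncc1`, with a four-membered ring made entirely of carbon. The carbonyl carbon C3 is joined to the methylene carbon C5, C5 to the methylene carbon C9, C9 to the ring carbon C8, and C8 back to C3. C8 carries one hydrogen and a pyridine ring, attached through the pyridine carbon opposite the nitrogen, and it is a stereocentre as drawn. On the right stand two separate molecules. The ketene `[CH2:5]=[C:3]=O` has C3 as the carbon bearing the oxygen and C5 as its methylene end. The alkene `[CH2:9]=[CH:8]c1ccncc1` is a vinylpyridine, with C9 as its methylene end and C8 as the carbon on the pyridine ring, no longer a stereocentre. C5-C9 breaks and C8-C3 breaks, and these are opposite edges of the ring. C3-C5 rises to a double bond. C9-C8 rises to a double bond. No pair of atoms that is unbonded on the left is bonded on the right. Both levels are run on one set of geometries, from B3LYP-D3(BJ)/def2-SVP; the energies are electronic, in the gas phase; reaction energies are differences between the separate, relaxed molecules of the two sides. From M06-2X/def2-TZVP to ωB97M-V/def2-TZVP this step's reaction energy goes from 22.7 kcal/mol to 25.2 kcal/mol; that is a shift of +2.5 kcal/mol. Over 53 counted steps of this class, the median shift is +2.3 kcal/mol and eight of ten fall between +2.0 kcal/mol and +2.7 kcal/mol; among those counted, this step lies inside that span. With a further step of this class in hand, the estimate of the reaction energy at ωB97M-V/def2-TZVP is the value at M06-2X/def2-TZVP plus 2.3 kcal/mol, give or take 0.4 kcal/mol (how far the span above reaches from its median); it is the shift's spread that the margin measures: how near either level comes to the true value is another matter. On this step: 22.7 kcal/mol plus 2.3 kcal/mol gives 25.0 kcal/mol, where ωB97M-V/def2-TZVP gives 25.2 kcal/mol, 0.2 kcal/mol away, inside the margin.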